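Question: how does the rearrangement `[CH3:3][CH2:1][CH:6]=[O:7]>>[CH3:1][CH2:3][O+:7]=[CH-:6]` run along its path, where does its transition state lie, and how high is the barrier?

Start with the structures as drawn. The reactant `[CH3:3][CH2:1][CH:6]=[O:7]` is a chain of three carbons. C3 is the methyl end and carries H3. C1 is the methylene carbon next to it, and C1 is joined to the aldehyde carbon C6, which is doubly bonded to O7. No other group sits on any of these atoms. In the product `[CH-:6]=[O+:7][CH2:3][CH3:1]` the oxygen O7 is joined to C3, C6 keeps O7 as its only heavy neighbour, and the former H3 stands on C1. Four bonds must therefore change as drawn. C1-C6 breaks. C3-H3 breaks. C1-H3 forms. C3-O7 forms. The reacting atoms C1, C3, H3, C6 and O7 make up a ring of five atoms at the transition state.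

What would one expect from the structures alone? The forecaster reasoned that nothing in the molecule assists the cleavage of a plain carbon-carbon bond beside the carbonyl group. It reasoned that a divalent carbon would be costly to create, so the barrier should be very high. The forecaster judged that the product should lie high above the aldehyde, so the transition state should be late. The forecaster thought that the hydrogen shift would be the cheapest motion and would wait until C1 had lost C6. The forecaster expected C1-C6 to change before C1-H3, and it expected a path in two stages through a single saddle point, skeleton first and hydrogen second.

Now follow the path from the reactant end. Two conventions are needed for that. On the energies, what follows is electronic energy at B3LYP-D3(BJ)/def2-SVP in the gas phase wherever nothing else is named, with each barrier counted from the minimum at the reactant end of the path. On the bonds, the bond orders are of Wiberg's kind, in the IAO basis and the charges are IAO charges.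

Look at the start of the stretch, at the carbon-carbon bond to the aldehyde carbon and at the position of H3 between its two carbons. The calculation finds that at 3% of the stretch of the path in which the bonds change the electronic energy at B3LYP-D3(BJ)/def2-SVP in the gas phase is 41.8 kcal/mol above the minimum at the reactant end of the path, with C1-H3 at 2.05 Å (bond order 0.01), C3-O7 at 2.42 Å (0.01), C1-C6 at 1.97 Å (0.82), C3-H3 at 1.11 Å (0.94).

Where along this stretch is the top? By the calculation, the transition state comes at 47% of the stretch of the path in which the bonds change. On its position: the blind forecast that the transition state would be late does not hold: judged by how far the bond changes have come, the transition state is central.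

How high is that top? The calculation gives a barrier of 115.0 kcal/mol in electronic energy above the minimum at the reactant end of the path at B3LYP-D3(BJ)/def2-SVP in the gas phase. A single-point energy on the same geometry gives a barrier of 117.8 kcal/mol in electronic energy above the minimum at the reactant end of the path at ωB97M-V/def2-TZVP//B3LYP-D3(BJ)/def2-SVP in the gas phase. On the height: the blind forecast of 88.0 kcal/mol for the barrier in electronic energy above the minimum at the reactant end of the path at B3LYP-D3(BJ)/def2-SVP in the gas phase came out 27.0 kcal/mol too low.

Beyond the top, the thing to look at is the contact between O7 and C3, together with the two bonds that were to be given up. The calculation finds that at 74% of the stretch of the path in which the bonds change the electronic energy at B3LYP-D3(BJ)/def2-SVP in the gas phase is 95.0 kcal/mol above the minimum at the reactant end of the path, with C1-H3 at 1.11 Å (bond order 0.90), C3-O7 at 2.02 Å (0.54), C1-C6 at 2.50 Å (0.04), C3-H3 at 2.00 Å (0.03).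

Do the bonds change one after the other? For the two bonds of the heavy-atom skeleton the calculation gives an answer: along the path C1-C6 changes before C3-O7. On the carbon-carbon bond and the new bond to hydrogen: the blind forecast that C1-C6 would change before C1-H3 along the path has the numbers leaning in its favour: they put C1-C6 ahead at the start of the stretch, though not by enough on every measure for a firm call. On the number of stages: the forecast that the path would run in two stages does not hold: along the path the bonds change in one stage.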